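`[H]/N=[C:6](/C)[N@@H+:3](C=C)[O-:7]`

Student: My barrier for this rearrangement comes from one level of theory only; how much does the number move when I change the level?

Tutor: Begin with the ring of atoms in which the bonds change. At the saddle point the reacting atoms N3, C6 and O7 form a ring of three atoms. To see where that ring comes from, read the reactant `[H]/N=[C:6](/C)[N@@H+:3](C=C)[O-:7]`. N3 carries a formal positive charge and four partners: a hydrogen, a vinyl group, the oxide oxygen O7 with its formal negative charge, and the imine carbon C6. C6 in turn holds a methyl group and the double bond to the imine nitrogen. Now read the product `[H]/N=[C:6](/C)[O:7][NH:3]C=C`. Here C6 sits on O7, and N3 is neutral, keeping its hydrogen, its vinyl group and O7. So two bonds change in the same step: C6-O7 forms and N3-C6 breaks. The bond between N3 and O7 is drawn on both sides of the arrow, and the carbon group moves from one end of it to the other.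

Before any energy we need a convention, and here it is: barriers are counted from the minimum at the reactant end of the path; unless something else is named they are given in electronic energy, in the gas phase, at B3LYP-D3(BJ)/def2-SVP. The saddle point and the minima on both sides of it were optimised at that level, and every other level enters as a single point on those same geometries.

That leaves the questions open. How high is the climb at the geometry's own level? What do the other three levels give for the same saddle point? How does the energy between the two minima come out at each of them? And by how much does each level move the barrier?

For the barriers, the calculation gives one line of four values: on the geometries optimised at B3LYP-D3(BJ)/def2-SVP, the saddle point's and those of the minima on both sides, the barrier in electronic energy above the minimum at the reactant end of the path in the gas phase comes to 16.5 kcal/mol at B3LYP-D3(BJ)/def2-SVP, 15.5 kcal/mol at B3LYP/def2-SVP, 18.3 kcal/mol at M06-2X/def2-TZVP and 18.3 kcal/mol at ωB97M-V/def2-TZVP.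

Now the reaction energies, in the same order of levels. At the geometry's own level the calculation gives a reaction energy of -34.4 kcal/mol in electronic energy between the minima at the two ends of the path at B3LYP-D3(BJ)/def2-SVP in the gas phase. With the dispersion term left out it gives a reaction energy of -36.2 kcal/mol in electronic energy between the minima at the two ends of the path at B3LYP/def2-SVP//B3LYP-D3(BJ)/def2-SVP in the gas phase. The third level yields a reaction energy of -30.1 kcal/mol in electronic energy between the minima at the two ends of the path at M06-2X/def2-TZVP//B3LYP-D3(BJ)/def2-SVP in the gas phase. The fourth yields a reaction energy of -30.1 kcal/mol in electronic energy between the minima at the two ends of the path at ωB97M-V/def2-TZVP//B3LYP-D3(BJ)/def2-SVP in the gas phase.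

Only now the shifts of the barrier against the geometry's own level, again one level after another. According to the calculation, going from B3LYP-D3(BJ)/def2-SVP to B3LYP/def2-SVP//B3LYP-D3(BJ)/def2-SVP, in electronic energy in the gas phase, moves the barrier, counted from the minimum at the reactant end of the path, by 1.0 kcal/mol, which counts as about the same. Next, going from B3LYP-D3(BJ)/def2-SVP to M06-2X/def2-TZVP//B3LYP-D3(BJ)/def2-SVP, in electronic energy in the gas phase, raises the barrier, counted from the minimum at the reactant end of the path, by 1.9 kcal/mol. Finally, going from B3LYP-D3(BJ)/def2-SVP to ωB97M-V/def2-TZVP//B3LYP-D3(BJ)/def2-SVP, in electronic energy in the gas phase, raises the barrier, counted from the minimum at the reactant end of the path, by 1.8 kcal/mol.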